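Student: In `C/C(N)=C/CN=C=O` closing to `C[C@@]1(N)C(=O)N2C[C@@H]21`, which of the two new bonds moves when, and how high is the climb?

Tutor: Start with what the drawing shows. With labels the step reads `C/[C:1](N)=[CH:5]/C[N:8]=[C:4]=O>>C[C@@:1]1(N)[C:4](=O)[N:8]2C[C@@H:5]21`. C1 carries a methyl group and an amino group and is joined by a double bond to C5. C5 bears one hydrogen and a methylene group, and that methylene group is bonded to N8, the nitrogen of the isocyanate group. N8 is doubly bonded to C4, and C4 is doubly bonded to oxygen. Two bonds are new in the product: C1-C4 forms, and C5-N8 forms. C1-C5 drops to a single bond, and N8-C4 drops to a single bond. The four reacting atoms make a four-membered ring, and the methylene carbon bridges C5 and N8 on its edge.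

What would one expect from this alone? The forecaster reasoned that the amino group on C1 should make C5 the nucleophilic carbon. It reasoned that C1 would then have to bond to the electrophilic C4, and that C5 would have to bond to a nitrogen bearing a lone pair. The forecaster concluded that neither new bond would profit from a good pairing, so it expected both pi systems to be disrupted at a cost and guessed its barrier on those grounds. It expected a product above the reactant in energy, so the transition state should be late. On the sequence, the forecaster argued that C5 and N8 should already be within reach of each other across one carbon. It thought that C1 and C4 would need the whole isocyanate arm to swing over. C5-N8 was therefore expected to change before C1-C4, and the path was expected to run in two stages through a single transition state.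

Now walk the path. Two conventions come in here: the bond orders are of Wiberg's kind, in the IAO basis, and unless something else is named, an energy here is an electronic energy at B3LYP-D3(BJ)/def2-SVP in the gas phase, and a barrier is counted from the minimum at the reactant end of the path. Look at the two gaps that have to close, C1 to C4 and C5 to N8: at 23% of the stretch of the path in which the bonds change the electronic energy at B3LYP-D3(BJ)/def2-SVP in the gas phase is 55.3 kcal/mol above the minimum at the reactant end of the path, with C1-C4 at 1.97 Å (bond order 0.28), C5-N8 at 2.15 Å (0.08). Next comes the top of the path, and the transition state comes at 43% of the stretch of the path in which the bonds change. There, at the transition state, C1-C4 is further along than C5-N8. On the position of the transition state: the blind forecast that the transition state would be late does not hold: judged by how far the bond changes have come, the transition state is central. For the height, the calculation gives a 62.7 kcal/mol barrier in electronic energy above the minimum at the reactant end of the path at B3LYP-D3(BJ)/def2-SVP in the gas phase. Single-point energies on the same geometries give a 59.5 kcal/mol barrier in electronic energy above the minimum at the reactant end of the path at ωB97M-V/def2-TZVP//B3LYP-D3(BJ)/def2-SVP in the gas phase. On the height: the blind forecast of 48.0 kcal/mol for the barrier in electronic energy above the minimum at the reactant end of the path at B3LYP-D3(BJ)/def2-SVP in the gas phase lies 14.7 kcal/mol under the calculated value.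

Beyond the top, keep your eye on the same two distances: at 75% of the stretch of the path in which the bonds change the electronic energy at B3LYP-D3(BJ)/def2-SVP in the gas phase is 53.7 kcal/mol above the minimum at the reactant end of the path, with C1-C4 at 1.56 Å (bond order 0.86), C5-N8 at 1.82 Å (0.68). To place each bond on the path, the calculation finds that C1-C4 reaches half of its change at 35% of the stretch of the path in which the bonds change, and that C5-N8 reaches half of its change at 53% of that stretch. On the sequence: the blind forecast that C5-N8 would change before C1-C4 along the path does not hold: along the path C1-C4 changes before C5-N8. On the shape of the path: the forecast that the path would run in two stages does not hold: the path runs in one stage.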